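The problem as set: the reaction `[H]/N=[C:1](/[NH2:4])[CH2:9]C[C:5](C)=[O:8]>>C[C:5]1([OH:8])C[CH2:9]1.N=[C:1]=[NH:4]` splits one open-chain molecule into a ring alcohol and a second fragment. How high is the barrier, and what are the four distances C9-C5, O8-H4, C9-C1 and N4-H4 at the transition state?

The energies are electronic energies at B3LYP-D3/TZVP in the gas phase, each side as the set optimised it, each molecule on its own: the energies and the saddle point come from the RGD1 data set, which assigned the saddle point to this reaction with a trained classifier and reports no path followed from it at a DFT level. Ours are the bond orders (Wiberg, IAO basis) and the IAO charges, at B3LYP-D3(BJ)/def2-SVP on the set's geometries.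

The solution begins with the drawn structures. In the reactant `[H]/N=[C:1](/[NH2:4])[CH2:9]C[C:5](C)=[O:8]`, C1 bears the amino nitrogen N4 and the methylene carbon C9, and one further methylene group separates C9 from the carbonyl carbon C5. In the products `C[C:5]1([OH:8])C[CH2:9]1` and `N=[C:1]=[NH:4]`, C9 and C5 are neighbours in a three-membered ring, O8 bears the former H4, and C1 has two nitrogen neighbours only. Two bonds form, C9-C5 and O8-H4. Two bonds break, C9-C1 and N4-H4. The reacting atoms C1, N4, H4, O8, C5 and C9 make up a ring of six atoms at the transition state.

What height should the barrier have? The forecaster reasoned that the products should be much poorer in energy than the reactant. It reasoned that the barrier would have to exceed that cost, since an unactivated bond between carbons must open while C9 bonds to a carbon close by in the chain. From such an energy balance the forecaster inferred that the heavy atoms should stand near their product arrangement, so that C9-C1 would be stretched well beyond a single bond. On the hydrogen the forecaster was less sure. It thought that O8 would need H4 in order for C5 to accept a poor nucleophile, and it expected N4-H4 to be stretched somewhat beyond the middle of the transfer.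

The calculation gives an 85.3 kcal/mol barrier above the reactant. The blind forecast of 85.0 kcal/mol for the barrier came out 0.3 kcal/mol too low, which counts as a hit. The balance of the two sides is a 46.2 kcal/mol reaction energy. For the back reaction there remains a reverse barrier of 39.1 kcal/mol above the separate products.

Now the geometry. The optimised saddle point has 2.10 Å for C9-C5 and 1.01 Å for O8-H4 and 2.31 Å for C9-C1 and 1.74 Å for N4-H4 at the transition state. For the breaking bond between carbons, the forecast of 2.40 Å for C9-C1 came out 0.09 Å too long, which counts as a hit. As to the hydrogen, the forecast of 1.35 Å for N4-H4 came out 0.39 Å too short. The bond orders say how far each bond has changed: C9-C1 has made 72% of its change in bond order, and N4-H4 has made 80% of its change in bond order. Of the forming pair, O8-H4 has made 77% of its change in bond order, and C9-C5 has made 43% of its change in bond order.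

In short: a barrier of 85.3 kcal/mol above the reactant at B3LYP-D3/TZVP; C9-C5 at 2.10 Å and O8-H4 at 1.01 Å and C9-C1 at 2.31 Å and N4-H4 at 1.74 Å at the transition state.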